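Which bonds change in the reaction `O=[C:5]1[CH:3]=[C:6](Cl)[C@H:1]1Cl>>O=[C:5]=[CH:3]/[C:6](Cl)=[CH:1]/Cl`, and what does its barrier come to?

Chlorine stands on two neighbouring ring carbons of the reactant. C1 bears one chlorine and one hydrogen, and C6 bears the other chlorine. On the other side of C1 lies C5, the carbonyl carbon, and on the other side of C6 lies C3, which bears one hydrogen.

As drawn, from left to right, this step is an electrocyclic ring opening of a cyclobutenone to a vinylketene.

The reactant `O=[C:5]1[CH:3]=[C:6](Cl)[C@H:1]1Cl` is a ring of four carbon atoms, running C5, C3, C6, C1 and back to C5. The ring holds one carbon-carbon double bond, C3-C6, and the carbonyl oxygen lies outside the ring at C5. C1 is the one ring carbon with four single bonds, and it is a stereocentre as drawn.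

One bond breaks in this step: C5-C1, the ring bond between the carbonyl carbon and the carbon that bears hydrogen and chlorine. With it the ring is lost. C5-C3 rises to a double bond. C6-C1 rises to a double bond. C3-C6, the ring double bond of the reactant, drops to a single bond. The carbon-oxygen double bond remains at C5, and both chlorine atoms and both hydrogen atoms remain on the carbons that bear them in the reactant.

The product `O=[C:5]=[CH:3]/[C:6](Cl)=[CH:1]/Cl` is an open chain of four carbons with C5 and C1 at its two ends: new in it are the ketene unit, in which C5 bears double bonds to oxygen and to C3, and the alkene unit at the far end, in which C1 bears one chlorine, one hydrogen and its double bond to C6.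

Both barriers count from the reactant at its lowest located minimum, at B3LYP-D3(BJ)/def2-SVP in the gas phase, with geometries and harmonic frequencies of that level; in this class one molecule passes through the saddle point. Vibrations keep half a quantum each even at absolute zero: the zero-point energy; its change on the way to the saddle point goes into the barrier. In electronic energy 20.9 kcal/mol, with zero-point energy 19.3 kcal/mol: this reaction's correction comes to -1.6 kcal/mol. 606 reactions of the class are counted: their median correction is -1.7 kcal/mol, and four of five run from -1.9 kcal/mol to -1.5 kcal/mol. A margin of 0.2 kcal/mol around the electronic barrier less 1.7 kcal/mol took in at least four in five of these reactions: keep it for a further reaction. 20.9 kcal/mol less 1.7 kcal/mol leaves 19.2 kcal/mol; computed: 19.3 kcal/mol; the gap, 0.1 kcal/mol, lies inside the margin.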